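Which bonds have to be made and broken between the labelled atoms in `Cl/[CH:5]=[CH:8]\[CH:1]=[CH2:4].NC(=O)[CH:6]=[CH2:7]>>NC(=O)[C@H:6]1[C@H:5](Cl)[CH:8]=[CH:1][CH2:4][CH2:7]1`, and what does each molecule become?

As drawn, from left to right, this step is a Diels-Alder reaction.

C4-C7 forms and C5-C6 forms: these are two new bonds, each joining a carbon of one reactant to a carbon of the other, and no bond breaks outright. What is lost is one link of each of the three double bonds drawn on the reactant side: C4-C1 drops to a single bond, C8-C5 drops to a single bond, and C7-C6 drops to a single bond. C1-C8, drawn single in the diene, rises to a double bond. The diene is an open chain of four carbons running C5, C8, C1, C4, with a chlorine on its end carbon C5 and a methylene end at C4. The second reactant is a two-carbon alkene: C6 bears the carbamoyl group, and C7 is a methylene end. The product is one molecule, a six-membered carbon ring running C6, C5, C8, C1, C4, C7. In this ring, C4 and C7 are neighbouring methylene carbons. C5, with its chlorine, and C6, with its carbamoyl group, are also neighbours, and both are stereocentres as drawn.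

The two levels differ in how the energy is computed, not in the structures: the geometries are those of B3LYP-D3(BJ)/def2-SVP; the comparison is of electronic energies in the gas phase; a reaction energy is the difference between the separate, relaxed molecules of the two sides. This step's reaction energy reads -47.2 kcal/mol at B3LYP-D3(BJ)/def2-SVP and -39.5 kcal/mol at B3LYP-D3(BJ)/def2-TZVP; that is a shift of +7.7 kcal/mol. Among the 4,069 steps counted for this class, the median shift is +7.6 kcal/mol and eight of ten fall between +5.0 kcal/mol and +8.9 kcal/mol; among those counted, this step lies inside that span. On a further step of the class, the reaction energy at B3LYP-D3(BJ)/def2-TZVP is estimated as the one at B3LYP-D3(BJ)/def2-SVP plus 7.6 kcal/mol; 2.6 kcal/mol is the margin, as far as that span reaches from the median; the margin is on the shift between the two levels alone, not on how accurate either level is. Worked on this step, -47.2 kcal/mol plus 7.6 kcal/mol makes -39.6 kcal/mol; at B3LYP-D3(BJ)/def2-TZVP the calculation gives -39.5 kcal/mol; the difference, 0.1 kcal/mol, is inside the margin.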